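Two bonds break in `O=C(C(F)(F)F)[C@H:7]1[CH:9]=[CH:5][CH2:3][S:6]1(=O)=O>>O=C(C(F)(F)F)/[CH:7]=[CH:9]/[CH:5]=[CH2:3].O=[S:6]=O`: C7-S6 and C3-S6. No bond forms between atoms that were apart, so note for later: this is a pure fragmentation. The rest is bookkeeping along the carbon chain: C7-C9 rises to a double bond, C5-C3 rises to a double bond, and C9-C5 drops to a single bond.

Reading the reactant, `O=C([C@H:7]1[CH:9]=[CH:5][CH2:3][S:6]1(=O)=O)C(F)(F)F`: a five-membered ring, with S6, C7, C9, C5 and C3 in that order around it. S6 is the sulfone sulfur, with two oxygens on it and its two ring bonds to carbon. C7 carries a hydrogen and the trifluoroacetyl group, and it is the one stereocentre. C3 is a plain methylene. C9 and C5 are the two alkene carbons, and they lie between C7 and C3.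

Cut both bonds at S6 and the ring is gone. S6 leaves with its two oxygens as sulfur dioxide, `O=S=O`. The four carbons stay behind as an open chain, the diene `[CH2:3]=[CH:5]/[CH:9]=[CH:7]/C(=O)C(F)(F)F`. C3 ends up as a terminal methylene, and C7 ends up as an alkene carbon holding the trifluoroacetyl group, so the stereocentre is gone. The C7-C9 double bond is drawn E. The trifluoroacetyl group itself changes none of its bonds. No atom carries a formal charge on either side, and one molecule becomes two.

What does the path look like? The calculation treats this as one step with one saddle point, and in the transition state the trifluoroacetyl carbonyl is s-cis to the forming C7-C9 double bond. How high is that saddle point?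

Each number in a solvent rests on single points at the gas-phase geometries, in electronic energy at B3LYP-D3(BJ)/def2-SVP, and is set against the gas phase; the barrier is counted from the minimum at the reactant end of the path; up to 0.5 kcal/mol counts as about the same. For taking S6 out of the ring, the calculation gives a barrier of 14.7 kcal/mol in the gas phase. In acetonitrile the conductor-like model raises the barrier by 0.8 kcal/mol and SMD raises it by 0.9 kcal/mol. In toluene the conductor-like model raises the barrier by 0.5 kcal/mol and SMD raises it by 0.4 kcal/mol: both count as about the same as in the gas phase. Acetonitrile and toluene leave the barrier about where the other does, 0.3 kcal/mol apart, both in the conductor-like model. By charge is meant the IAO charge. The labelled atoms are S6, the sulfone sulfur, C7 with the trifluoroacetyl group, the methylene C3, and the alkene carbons C9 and C5; C7-S6 and C3-S6 break, C7-C9 and C5-C3 rise to double bonds, and C9-C5 drops to a single bond. The labelled atoms bear 0.58 e less charge, whatever its sign, at the transition state than at the reactant end of the path. Take 100 steps computed alike whose labelled atoms bear over 0.10 e less charge, signs aside, at the transition state: acetonitrile in the conductor-like model lowers the barrier in 31 of them, leaves it about the same in 36 and raises it in 33; this step is among the 33 with the higher barrier; in SMD acetonitrile raises this step's barrier. With the geometries unchanged, a better level, ωB97M-V/def2-TZVP, gives this step a gas-phase barrier of 28.7 kcal/mol.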